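On seeing `C=C1CCC(N)N1` and its open-chain product `[H]/N=C/CC/C(C)=N/[H]`, the forecaster thought of a hydrogen shift around a closed loop of atoms. The loop can be read off the labelled reaction `C1C[CH:9]([NH2:8])[NH:1][C:3]1=[CH2:6]>>[H]/[N:8]=[CH:9]/CC/[C:3]([CH3:6])=[N:1]/[H]`. H8 sits on the exocyclic nitrogen N8, N8 is bonded to C9, C9 to the ring nitrogen N1, N1 to C3, and C3 carries the methylene carbon C6. That makes a ring of six reacting atoms. N8-H8 breaks, C6-H8 forms, and the ring bond C9-N1 breaks, which opens the five-membered ring.

How high should the climb be? The forecaster reasoned that C9 carries two nitrogens and that the lone pair on N8 should push on the breaking ring bond. It reasoned further that the lone pair of N1 should reach toward C6 and make that carbon ready to take up H8. The forecaster held that shifts of this kind with a hydrogen on nitrogen would usually cost much energy, but that this push and pull should take something off the barrier.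

Where should the hydrogen stand at the saddle point? The forecaster pictured H8 roughly midway between N8 and C6. It expected the old bond to nitrogen to be stretched and the new bond to carbon to be still long. The ring bond was expected to be partly broken.

What kind of transition state should that be? The forecaster judged that bond making and bond breaking would both be about midway, so it guessed a central position.

Now the geometry of the calculation. At the start the molecule has an N8-H8 distance of 1.02 Å at the reactant end of the path and a C9-N1 distance of 1.46 Å. The saddle point shows lengths of 1.58 Å for C6-H8 and 1.21 Å for N8-H8 and 2.37 Å for C9-N1 at the transition state. The new bond to carbon ends with a C6-H8 distance of 1.10 Å at the product end of the path.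

How far has each bond changed? One convention is needed here: charges are IAO charges and bond orders are Wiberg bond orders in the IAO basis, at B3LYP-D3(BJ)/def2-SVP. On that scale, C9-N1 has covered 77% of the way to its product bond order at the transition state. For the hydrogen's two bonds, N8-H8 has covered 39% of the way to its product bond order, and C6-H8 has covered 33% of the way to its product bond order. Across all three, the three forming and breaking bonds have made 50% of their change in bond order on average. The two bonds on their way to imines show a C9-N8 bond order of 1.57 and a C3-N1 bond order of 1.57, and the former methylene double bond shows a C6-C3 bond order of 1.33.

In what sequence do the bonds move? The path has a single stage. Within it, along the path N8-H8 lags behind C9-N1, and along the path C6-H8 lags behind C9-N1. As for the transfer of the hydrogen itself, along the path N8-H8 and C6-H8 change together.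

Where does the charge go? On the departing ring nitrogen the calculation gives a charge of -0.35 e on N1 at the reactant end of the path and then a charge of -0.52 e on N1 at the transition state. On the nitrogen that gives up the hydrogen it gives a charge of -0.55 e on N8 at the reactant end of the path and then a charge of -0.40 e on N8 at the transition state. The hydrogen in flight carries a charge of 0.22 e on H8.

How high is the barrier? For the energies, what follows is electronic energy at ωB97M-V/def2-TZVP on geometries from B3LYP-D3(BJ)/def2-SVP in the gas phase wherever nothing else is named, with each barrier counted from the minimum at the reactant end of the path. The calculation gives a barrier of 50.2 kcal/mol in electronic energy above the minimum at the reactant end of the path at ωB97M-V/def2-TZVP//B3LYP-D3(BJ)/def2-SVP in the gas phase. Across the methods, the same saddle point gives a barrier in electronic energy above the minimum at the reactant end of the path in the gas phase of 45.6 kcal/mol at B3LYP-D3(BJ)/def2-SVP, 50.4 kcal/mol at M06-2X/def2-TZVP and 50.2 kcal/mol at ωB97M-V/def2-TZVP. For the step as a whole the calculation gives a reaction energy of 5.5 kcal/mol in electronic energy between the minima at the two ends of the path at ωB97M-V/def2-TZVP//B3LYP-D3(BJ)/def2-SVP in the gas phase.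

The guesses can now be taken one by one. On the forming bond to carbon, the blind forecast of 1.45 Å for C6-H8 at the transition state came out 0.13 Å too short, which counts as a hit. On the breaking bond to nitrogen, the forecast of 1.25 Å for N8-H8 came out 0.04 Å too long, which counts as a hit. On the place of the saddle point along the path, the blind forecast that the transition state would be central holds: this is a central transition state. On the energy, the blind forecast of 32.0 kcal/mol for the barrier in electronic energy above the minimum at the reactant end of the path at ωB97M-V/def2-TZVP//B3LYP-D3(BJ)/def2-SVP in the gas phase came out 18.2 kcal/mol too low.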